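`CS[C:4](=[S:2])[O:5][C@@H:3](C=O)[CH3:6]`

The ring of atoms in which the bonds change has six members, H6, S2, C4, O5, C3 and C6, and it belongs to this step: `CS[C:4](=[S:2])[O:5][C@@H:3](C=O)[CH3:6]>>CS[C:4]([SH:2])=[O:5].O=C[CH:3]=[CH2:6]`.

As drawn, from left to right, this step is a Chugaev elimination.

What goes in? The one reactant, `CS[C:4](=[S:2])[O:5][C@H:3]([CH3:6])C=O`, is a xanthate ester: O5 joins C3 to C4, the thiocarbonyl carbon with its double bond to S2, and C6 is a methyl carbon on C3 that bears H6.

What comes out? Two molecules: `CS[C:4](=[O:5])[SH:2]`, a thiol whose sulfur is S2 and whose carbonyl oxygen is O5, and propenal, `[CH2:6]=[CH:3]C=O`, with its carbon-carbon double bond between C6 and C3.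

Which bonds change? H6-S2 is the new bond; H6-C6 and C3-O5 are gone. C4-S2 drops to a single bond, while O5-C4 and C6-C3 each rise to a double bond.

What sits at the reacting atoms? A formyl group stands on C3, the stereocentre of the reactant, and a methylthio group on C4. The transition state is s-trans: the formyl oxygen lies on the side of its bond to C3 away from the forming double bond C6-C3.

Energies, geometries and harmonic frequencies alike come from B3LYP-D3(BJ)/def2-SVP, gas phase; for both reaction energies the reactant side's energy is taken off the product side's: a difference between the separate, relaxed molecules of the two sides; the class is one in which one molecule becomes two; 298.15 K, every species an ideal gas at 1 atm.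

The electronic reaction energy of this step, 12.2 kcal/mol, becomes -4.9 kcal/mol in free energy: the correction amounts to -17.1 kcal/mol.

The entropy term alone comes to -13.3 kcal/mol: two molecules move and turn freely where one did, and what was vibration is now free motion; the rest of the correction, -3.8 kcal/mol, is zero-point energy and thermal enthalpy.

Class aside, over 8,144 computed steps in which one molecule becomes two, none larger than 24 non-hydrogen atoms, the corrections centre on a median of -15.1 kcal/mol, with four in five between -17.1 kcal/mol and -13.3 kcal/mol; so a step of no known class is estimated by its electronic reaction energy less 15.1 kcal/mol, with 2.0 kcal/mol as the margin. The margin is too narrow for some kinds of splitting, though, which take off about 18 kcal/mol.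

Among 152 counted steps of this class the median correction is -18.1 kcal/mol; -19.3 kcal/mol to -17.2 kcal/mol holds four in five; the step told here stands over that range.

With the class known, take 18.1 kcal/mol off a further step's electronic reaction energy to get the one in free energy, with a margin of 1.2 kcal/mol, as far as that range reaches from the median; what the margin covers is the correction's spread, not the error of a reaction energy.

This step by the coarser rule: -2.9 kcal/mol, against -4.9 kcal/mol from the calculation, a gap of 2.0 kcal/mol, inside that rule's margin of 2.0 kcal/mol.

Worked with the class's median, 12.2 kcal/mol less 18.1 kcal/mol comes to -5.9 kcal/mol, 1.0 kcal/mol from the computed -4.9 kcal/mol, inside the class's margin of 1.2 kcal/mol; on this step the class's rule is the closer of the two; a step beyond the end of the class's range that lies nearer the median can still lie inside the class's margin, which is that range's longer side.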